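The trifluoromethyl member: `C[C:7](=[O:5])[CH:3]=[C:1]=[O:4].FC(F)(F)[C:10]#[CH:9]>>C[c:7]1[o:5][cH:9][c:10](C(F)(F)F)[c:1](=[O:4])[cH:3]1`. The 3-chlorophenyl member: `C[C:7](=[O:5])[CH:3]=[C:1]=[O:4].Clc1cccc([C:10]#[CH:9])c1>>C[c:7]1[o:5][cH:9][c:10](-c2cccc(Cl)c2)[c:1](=[O:4])[cH:3]1`. Taken from left to right as drawn, the one reaction is a [4+2] cycloaddition of an alpha-oxoketene with an alkyne to a 4H-pyran-4-one and so is the other.

The one change between the two structures is the group on C10: the trifluoromethyl member carries a trifluoromethyl group there, the 3-chlorophenyl member a 3-chlorophenyl group. The left-hand side of each reaction holds two separate molecules. One is the same in both members: C7 bears a methyl group and the carbonyl oxygen O5, and is joined through C3, which bears one hydrogen, to the ketene carbon C1 with its oxygen O4. The other is a terminal alkyne, with its hydrogen on C9. The right-hand side holds one molecule, a six-membered ring with one oxygen in it. Its ring atoms, in order, are C7, O5, C9, C10, C1 and C3, and O4 stands on C1 as a carbonyl oxygen.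

The right-hand side has two bonds that the left-hand side has not: O5-C9 and C1-C10. No pair of atoms bonded on the left stands apart on the right. O5-C7 drops to a single bond, C3-C1 drops to a single bond, and C7-C3 rises to a double bond. C9-C10 is a triple bond on the left and a double bond on the right.

The changed group sits directly on C10 on both sides, an atom whose bonds change: an alkyne carbon on the left, and on the right a ring carbon between C9 and C1, at one end of the new bond C1-C10. The chlorine of the 3-chlorophenyl group stands further off, on the outer benzene ring.

In the solvent model no structure is relaxed again: reactants and products stand as optimised in the gas phase; lower means further towards the negative; at 1.0 kcal/mol or less apart, two reaction energies are too close to call; the level B3LYP-D3(BJ)/def2-SVP and electronic energy are common to the four reaction energies; either member's reaction energy is a difference between the separate, relaxed molecules of the two sides: right-hand side less left-hand side. For the reaction energy in the gas phase the calculation returns -68.6 kcal/mol for the trifluoromethyl member and -62.4 kcal/mol for the 3-chlorophenyl member: the trifluoromethyl member is lower in reaction energy by 6.2 kcal/mol. The reaction energies in a conductor-like polarizable continuum model of toluene are -68.7 kcal/mol (the trifluoromethyl member) and -61.7 kcal/mol (the 3-chlorophenyl member), so that the trifluoromethyl member lies 7.0 kcal/mol lower. The 3-chlorophenyl member's reaction energy less the trifluoromethyl member's equals the energy of an exchange on paper, in which the 3-chlorophenyl member's reaction runs forwards and the trifluoromethyl member's backwards. On going from the gas phase to the conductor-like model of toluene the reaction energy of the trifluoromethyl member shifts by -0.1 kcal/mol, the one of the 3-chlorophenyl member by +0.7 kcal/mol; the difference reads +6.2 kcal/mol in the gas phase and +7.0 kcal/mol in the conductor-like model of toluene and so changes by 0.8 kcal/mol. In this class, where 333 pairs of 229 reactions are counted, this change of medium shifts a reaction energy by 0.6 kcal/mol and the difference within a pair by 0.2 kcal/mol, median sizes; in eight pairs out of ten the difference changes by at most 0.5 kcal/mol; ranking is possible in the gas phase for 217 pairs: in the conductor-like model of toluene the ranking comes out the same in 207, opposite in none, too close to call in 10; this pair was itself counted. In the case of one more pair from this class, the difference in the gas phase serves as the estimate in the conductor-like model of toluene, to within 0.5 kcal/mol eight times out of ten; the ranking is kept in 207 of 217 ranked pairs; single reaction energies are shifted at least twice as much, 0.6 kcal/mol against 0.2 kcal/mol in the median; the 0.5 kcal/mol reflects how the differences scatter, not how accurate the continuum model is. Held against that rule, this pair's difference changes by 0.8 kcal/mol, outside the rule's 0.5 kcal/mol; in the gas phase as in the conductor-like model of toluene, the lower reaction energy belongs to the trifluoromethyl member.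

How often such an estimate holds was counted on some computed cases of the class; for further cases it may hold less often.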